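Question: given only the drawn structures of `[H]/N=[CH:3]/[N+:5]([NH-:8])=[CH2:6]>>[H]/N=[CH:3]/[NH:8][N:5]=[CH2:6]`, what does a blind forecast say about the barrier and the transition state of this step, and what does the calculation give for each item?

The forecaster could see the two structures, the list of bonds that change, and the method and medium that were to be used. It could see no energy, no length, no bond order and no charge from the calculation. What the drawing shows is this. In the reactant `[H]/N=[CH:3]/[N+:5]([NH-:8])=[CH2:6]` the nitrogen N8 carries a formal negative charge and is bonded directly to N5, which carries the formal positive charge. N5 also holds the methylene carbon C6 and the imidoyl carbon C3. In the product `[H]/N=[CH:3]/[NH:8][N:5]=[CH2:6]` the formal charges are gone. C3 is now attached to N8, and N5 is left with N8 and its double bond to C6. In the course of the step N8-C3 forms. The other change of connectivity is that C3-N5 breaks. The carbon C3 therefore moves from one nitrogen to its neighbour.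

The forecaster reasoned that the loss of the charge separation in favour of a neutral, conjugated chain should make the step strongly downhill. It pictured C3 sliding across through a triangular arrangement in which the carbon would be partly bonded to both nitrogens at once. The forecaster thought that the double bond on C3 could interact with the lone pair on N8 as the new bond begins, and that this would make the shift feasible. A cyclic arrangement of three atoms with two stretched partial bonds was expected to cost energy, and the driving force was expected to take some of that cost away again. From the downhill energy the forecaster inferred that the transition state should come early. The departing bond would then be stretched only somewhat beyond a normal single bond, while the forming bond should still be distinctly long.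

Now the calculation, beginning with the geometry. At the outset the optimised structure has C3-N5 at 1.46 Å at the reactant end of the path. At the saddle point the same bond is found as C3-N5 at 1.56 Å at the transition state. For this departing bond, the forecast of 1.78 Å for C3-N5 came out 0.22 Å too long. The new bond is next. The saddle point shows N8-C3 at 1.75 Å, and the path ends with N8-C3 at 1.37 Å at the product end of the path. The blind forecast of 1.98 Å for N8-C3 at the transition state came out 0.23 Å too long. Set side by side, N8-C3 at the transition state, 1.75 Å, is longer than C3-N5, 1.56 Å.

How far the bonding has changed is a separate question from the lengths, and it needs a convention: charges are IAO charges and bond orders are Wiberg bond orders in the IAO basis, at B3LYP-D3(BJ)/def2-SVP. The triangle of C3, N5 and N8 carries an N8-C3 bond order of 0.55 at the transition state and a C3-N5 bond order of 0.68. In terms of progress, N8-C3 stands at 45% of its change in bond order, and C3-N5 stands at 29% of its change in bond order. The bond from N5 to the methylene carbon has a C6-N5 bond order of 1.70. For the pair as a whole, the two forming and breaking bonds have made 37% of their change in bond order on average, and the computed measure of evenness is a synchronicity of 0.79 at the transition state. Regarding the course of the path, the path has a single stage. On the position of the saddle point along it, the blind forecast that the transition state would be early holds: this is an early transition state.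

The charges on the two nitrogens can be followed in the same scheme. N8 starts with a charge of -0.51 e on N8 at the reactant end of the path and reaches a charge of -0.41 e on N8 at the transition state. N5 starts with a charge of 0.15 e on N5 at the reactant end of the path and reaches a charge of 0.01 e on N5 at the transition state.

Last come the energies, and here too a convention is stated once: barriers are counted from the minimum at the reactant end of the path; unless something else is named they are given in electronic energy, in the gas phase, at ωB97M-V/def2-TZVP//B3LYP-D3(BJ)/def2-SVP. Between reactant and product the calculation finds a -34.4 kcal/mol reaction energy in electronic energy between the minima at the two ends of the path at ωB97M-V/def2-TZVP//B3LYP-D3(BJ)/def2-SVP in the gas phase. The climb to the saddle point comes out as a barrier of 38.3 kcal/mol in electronic energy above the minimum at the reactant end of the path at ωB97M-V/def2-TZVP//B3LYP-D3(BJ)/def2-SVP in the gas phase. As to the height, the blind forecast of 26.0 kcal/mol for the barrier in electronic energy above the minimum at the reactant end of the path at ωB97M-V/def2-TZVP//B3LYP-D3(BJ)/def2-SVP in the gas phase came out 12.3 kcal/mol too low.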